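`[CH:2]#[N+:5][NH-:1].Clc1cccc([C:6]#[N:3])c1`

Both reactions start from the same molecule, `[CH:2]#[N+:5][NH-:1]`, with its chain of C2, N5 and N1, and both end in a ring of five atoms. Each time a cyano group adds across the two ends of that chain: C2 bonds to the cyano nitrogen N3, and N1 bonds to the cyano carbon C6. For the 3-chlorophenyl member the reaction is drawn as `[CH:2]#[N+:5][NH-:1].Clc1cccc([C:6]#[N:3])c1>>Clc1cccc(-[c:6]2[nH:1][n:5][cH:2][n:3]2)c1`. The trifluoromethyl member starts from `N#CC(F)(F)F` in place of the aromatic partner.

Only the group on C6 differs. C6 gains a bond in this reaction, N1-C6, and the group sits directly on that atom. The other new bond, C2-N3, ends at N3, the neighbour of C6. How high is the barrier with each group? And does the change reach N1-C6 alone, or C2-N3 too?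

Now the energies: barriers are counted from the separated molecules; unless something else is named they are given in electronic energy, in the gas phase, at ωB97M-V/def2-TZVP//B3LYP-D3(BJ)/def2-SVP. In the calculation, from the trifluoromethyl member to the 3-chlorophenyl member the barrier in electronic energy above the separated molecules at ωB97M-V/def2-TZVP//B3LYP-D3(BJ)/def2-SVP in the gas phase goes up by 5.5 kcal/mol, from 3.6 kcal/mol to 9.1 kcal/mol. For comparison, the barrier in electronic energy above the separated molecules at B3LYP-D3(BJ)/def2-SVP in the gas phase for the 3-chlorophenyl member, 6.0 kcal/mol, is higher than that for the trifluoromethyl member, 1.0 kcal/mol.

What do the two transition states look like? The bond orders are of Wiberg's kind, in the IAO basis and the charges are IAO charges, at B3LYP-D3(BJ)/def2-SVP. The group stands on C6, and the bond to ask about now is N1-C6. How far has it come? The share of its change in bond order that N1-C6 has made at the transition state of the 3-chlorophenyl member, 14%, is smaller than that at the transition state of the trifluoromethyl member, 20%.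

And the bond at the neighbouring atom? The share of its change in bond order that C2-N3 has made at the transition state of the 3-chlorophenyl member, 22%, is larger than that at the transition state of the trifluoromethyl member, 16%. Within the trifluoromethyl member, how do these two bonds compare? N1-C6 and C2-N3 are about equally far along at the transition state of the trifluoromethyl member.

Where on the path do the two saddle points stand? The transition state is early in both members.

Where does the step end? The reaction energy in electronic energy between the separate, relaxed molecules of the two sides at ωB97M-V/def2-TZVP//B3LYP-D3(BJ)/def2-SVP in the gas phase for the 3-chlorophenyl member, -85.1 kcal/mol, is higher than that for the trifluoromethyl member, -92.4 kcal/mol.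

Charge comes next, at the four atoms of the two new bonds. The two members are about the same in the charge on C2 and the charge on N3, all at the transition state. At C6, the atom that carries the varied group, the charge on C6 at the transition state of the trifluoromethyl member, 0.07 e, is more negative than that at the transition state of the 3-chlorophenyl member, 0.15 e. N1 is the partner of C6 in the new bond, and the charge on N1 at the transition state of the 3-chlorophenyl member, -0.43 e, is more negative than that at the transition state of the trifluoromethyl member, -0.37 e.

Does the charge on N1 go along with the barrier in this pair?

In this pair the lower barrier in electronic energy above the separated molecules at ωB97M-V/def2-TZVP//B3LYP-D3(BJ)/def2-SVP in the gas phase goes with the less negative charge on N1 at the transition state.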